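How far does the barrier of this step differ from one level of theory to another?

Begin with the bonds to be made and broken, and look at the step as drawn: `[O-:5]/[CH:4]=[CH:6]\[NH+:10]=[CH2:2].[CH4:3]>>[OH:5]/[CH:4]=[CH:6]\[NH:10][CH2:2][CH3:3]`. Two bonds have to form, C2-C3 and O5-H3, and one has to break, C3-H3.

Now read the structures atom by atom. One partner carries a negative charge on O5 and a positive charge on N10, and its methylene end, C2, is doubly bonded to N10. The other partner is methane, whose carbon C3 holds the hydrogen H3. On the right, C3 is bonded to C2, which gives an ethyl group on N10, and the former H3 is bonded to O5. C2-N10 drops to a single bond. Both formal charges are gone in the product.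

The saddle point of this step and the minima on both sides were optimised at B3LYP-D3(BJ)/def2-SVP, and every other level is a single point on those geometries. How high is the barrier at the level that found the geometry? What does it come to at the other two levels, and how far do those numbers stand from the first?

Energies are given in electronic energy at B3LYP-D3(BJ)/def2-SVP in the gas phase, unless something else is named, and a barrier is counted from the separated molecules. For the geometry's own level, the calculation finds a barrier in electronic energy above the separated molecules at B3LYP-D3(BJ)/def2-SVP in the gas phase that comes to 43.5 kcal/mol.

The first single point on those geometries yields a barrier in electronic energy above the separated molecules at M06-2X/def2-TZVP//B3LYP-D3(BJ)/def2-SVP in the gas phase that comes to 42.7 kcal/mol. The second brings a barrier in electronic energy above the separated molecules at ωB97M-V/def2-TZVP//B3LYP-D3(BJ)/def2-SVP in the gas phase that comes to 42.6 kcal/mol.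

What separates each of these from the number at the geometry's own level? Taking the levels in the order just used, in electronic energy in the gas phase, the change from B3LYP-D3(BJ)/def2-SVP to M06-2X/def2-TZVP//B3LYP-D3(BJ)/def2-SVP moves the barrier, counted from the separated molecules, by 0.8 kcal/mol, which counts as about the same. For the remaining level, in electronic energy in the gas phase, the change from B3LYP-D3(BJ)/def2-SVP to ωB97M-V/def2-TZVP//B3LYP-D3(BJ)/def2-SVP moves the barrier, counted from the separated molecules, by 1.0 kcal/mol, which counts as about the same.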